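The bonds to be made carry their atom labels in `CC[c:3]1[n:6][n:9][cH:4][n:5][n:8]1.C[C:2]#[CH:7]>>CC[C@:3]12[N:6]=[N:9][C@H:4]([N:5]=[N:8]1)[C:2](C)=[CH:7]2`. The step drawn here, read from left to right, is a Diels-Alder reaction of an azine with an alkyne. The azine `CC[c:3]1[n:6][n:9][cH:4][n:5][n:8]1` is a six-membered ring of four nitrogen atoms and two carbon atoms: the nitrogen atoms stand in two adjacent pairs, N6-N9 and N8-N5, and C3 and C4 lie between these pairs. C3 bears an ethyl group and C4 a hydrogen atom. The alkyne `[CH:7]#[C:2]C` is propyne, with a methyl group on C2 and a hydrogen atom on C7. Two bonds form: C3-C7 joins the ethyl-bearing ring carbon to the hydrogen-bearing end of the alkyne, and C4-C2 joins the hydrogen-bearing ring carbon to the methyl-bearing end. C7-C2 drops from a triple to a double bond. C3-N6, C3-N8, N5-C4 and N9-C4 each drop to a single bond, and N6-N9 and N8-N5 each rise to a double bond. The product `CC[C@:3]12[CH:7]=[C:2](C)[C@H:4]([N:9]=[N:6]1)[N:5]=[N:8]2` is a bicycle with C3 and C4 as bridgeheads, linked by three bridges of two atoms each, two of nitrogen and one of carbon. C3 now bears the ethyl group, N6, N8 and C7; C4 bears its hydrogen atom, N9, N5 and C2. Harmonic frequencies, geometries and energies all come from B3LYP-D3(BJ)/def2-SVP, gas phase; both barriers are heights above the separated molecules; throughout this class two molecules meet at the saddle point. Vibrations keep half a quantum each even at absolute zero: the zero-point energy; its change on the way to the saddle point goes into the barrier. A barrier of 15.0 kcal/mol with zero-point energy stands beside this step's electronic barrier of 13.6 kcal/mol: the correction is +1.4 kcal/mol. With 182 of the class's steps counted the median correction is +1.1 kcal/mol; four in five range from +0.8 kcal/mol to +1.5 kcal/mol; the step told here lies inside that range. Adding 1.1 kcal/mol to the electronic barrier of each of these steps gave the one with zero-point energy to within 0.4 kcal/mol in at least four cases in five: the margin to keep. Tried on this step: 13.6 kcal/mol and 1.1 kcal/mol add up to 14.7 kcal/mol; the calculation gives 15.0 kcal/mol: 0.3 kcal/mol off, inside the margin.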